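`C[C:3]#[N+:9][CH-:2][C:5](Cc1ccccc1)=[CH2:7]`

A methyl group on C3, a benzyl group on C5, one hydrogen on C2 and a bare methylene end at C7: that is what sits at the reacting atoms in `C[C:3]#[N+:9][CH-:2][C:5](Cc1ccccc1)=[CH2:7]>>C[C:3]1=[N:9][CH:2]=[C:5](Cc2ccccc2)[CH2:7]1`. As drawn, from left to right, this step is a 1,5-electrocyclisation of a C-vinyl nitrile ylide.

The reacting atoms of the reactant run as an open chain: C3, N9, C2, C5, C7. C3 and N9 share a triple bond. N9 carries a formal plus charge and C2 a formal minus charge, which leaves the molecule neutral overall. N9 has two neighbours, C3 and C2, and bears no substituent of its own. C2 is joined to C5 by a single bond, and C5 to C7 by a double bond. C5 is the branch point of the chain: its three neighbours are C2, C7 and the methylene carbon of the benzyl group, and the phenyl ring of that group stands outside the bonds that change. C7 carries two hydrogens, and its one neighbour among the heavy atoms is C5. The two ends of the chain, C3 and C7, are unbonded in the reactant.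

Now the changes. C3-C7 forms, and that new bond joins the two ends of the chain. No bond breaks. C3-N9 goes from a triple bond to a double bond. C5-C7 drops to a single bond. C2-C5 rises to a double bond. C2-N9 is drawn single on both sides.

The product has no formal charges and holds a new five-membered ring of C3, N9, C2, C5 and C7; the methyl group stays on C3, the benzyl group stays on C5, and C7 is now a ring methylene.

Both barriers are electronic energies in the gas phase, counted from the reactant at its lowest located minimum, on geometries from B3LYP-D3(BJ)/def2-SVP. This step's barrier is 14.2 kcal/mol at B3LYP/def2-SVP and 14.4 kcal/mol at B3LYP-D3(BJ)/def2-SVP: it moves by +0.2 kcal/mol. The 65 steps of its class computed alike show -0.8 kcal/mol in the median for that change, eight of ten between -1.4 kcal/mol and -0.2 kcal/mol: this step lies over the upper end of that span. For a next step of this class computed alike: add the class's median to the barrier at B3LYP/def2-SVP and allow for 0.6 kcal/mol: in eight of ten or more of these steps the sum lay that near the barrier at B3LYP-D3(BJ)/def2-SVP. On this step itself 14.2 kcal/mol with the median added gives 13.4 kcal/mol, 1.0 kcal/mol from the 14.4 kcal/mol at B3LYP-D3(BJ)/def2-SVP: outside that allowance; without the median added the miss is 0.2 kcal/mol; this step is one of the 65 steps counted.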